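Start with what the forecaster could see, and what it could not. It could see the two structures, the bonds that change, the level, the medium and the question asked; it could see no number from the calculation. You can look at the same drawing now: `COC[C:9]1=[CH:2][CH:4]=[CH:1][C@@H:5]1[B:8](OC)OC>>COC[C@@:9]1([B:8](OC)OC)[CH:2]=[CH:4][CH:1]=[CH:5]1`. As drawn, from left to right, this step is a [1,5]-sigmatropic shift of a boryl group around a cyclopentadiene ring.

What can you read off it with no computer at hand? The ring in the drawing has five carbons. On the left, B8 sits on C5, the saturated ring carbon, which carries a hydrogen, and B8 bears two methoxy groups. C9, bonded to C5, bears the methoxymethyl side chain. On the right, B8 sits on C9, and C5 has joined the double bonds of the ring. B8-C5 breaks and B8-C9 forms. C9-C2 drops to a single bond, and so does C4-C1. C5-C1 rises to a double bond, and so does C2-C4.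

How would somebody reason from that drawing alone? The forecaster pictured B8 between C5 and C9, bound partly to both at once. The forecaster reasoned that the electron-rich diene would overlap well with the empty orbital on boron, and that this overlap should make the shift easy. Two features should push the other way. The forecaster argued that the methoxy groups would donate lone-pair density into that empty orbital and blunt it as an acceptor. It reasoned as well that C9 would have to become quaternary, with the alkoxy groups on boron close to the side chain. The forecaster concluded that both features should raise the barrier.

And the geometry? The forecaster expected both B8-C5 and B8-C9 to be stretched past a normal single bond between boron and carbon. The forecaster judged that the shift, close to symmetric in kind, should keep the transition state central.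

Now turn to the calculation, and take one piece of housekeeping along: the level is ωB97M-V/def2-TZVP//B3LYP-D3(BJ)/def2-SVP in the gas phase and the energies are given in electronic energy, unless something else is named; a barrier is counted from the reactant at its lowest located minimum. How high is the climb? The calculation gives a barrier in electronic energy above the reactant at its lowest located minimum at ωB97M-V/def2-TZVP//B3LYP-D3(BJ)/def2-SVP in the gas phase that comes to 17.5 kcal/mol. The blind forecast of 16.0 kcal/mol for the barrier in electronic energy above the reactant at its lowest located minimum at ωB97M-V/def2-TZVP//B3LYP-D3(BJ)/def2-SVP in the gas phase was 1.5 kcal/mol too low, which counts as a hit.

What about the two ends of the step? Setting them side by side, you get a 4.9 kcal/mol reaction energy in electronic energy between the separate, relaxed molecules of the two sides at ωB97M-V/def2-TZVP//B3LYP-D3(BJ)/def2-SVP in the gas phase. Between those ends, the path has a single stage.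

Now walk up to the saddle point and look at the bond that breaks. Your starting value is a B8-C5 distance of 1.60 Å at the reactant end of the path. The optimised saddle point then has a B8-C5 distance of 1.80 Å at the transition state. The forecast of 2.05 Å for B8-C5 was 0.25 Å too long.

Next take the bond that forms, and read it from the other end of the path. There you begin with a B8-C9 distance of 1.62 Å at the product end of the path. The saddle point has a B8-C9 distance of 1.82 Å at the transition state. The forecast of 2.12 Å for B8-C9 was 0.30 Å too long. Put the two distances beside each other. B8-C9 at the transition state, 1.82 Å, and B8-C5, 1.80 Å, are about the same.

You need a word on terms here: the charges are IAO charges and the bond orders are of Wiberg's kind, in the IAO basis, at B3LYP-D3(BJ)/def2-SVP. Look around the ring. The saddle point has a C5-C1 bond order of 1.31 at the transition state and a C2-C4 bond order of 1.46. Across the ring you find a C9-C2 bond order of 1.28 and a C4-C1 bond order of 1.44.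

What happens on the atoms themselves? Compare each atom with itself. For boron you have 0.49 e on B8 at the reactant end of the path and 0.49 e on B8 at the transition state. For the carbon that boron leaves, you have -0.27 e on C5 at the reactant end of the path and -0.21 e on C5 at the transition state. For the carbon that boron reaches, you have -0.01 e on C9 at the reactant end of the path and -0.07 e on C9 at the transition state.

That leaves the two bonds to boron. The saddle point holds a B8-C9 bond order of 0.48 and a B8-C5 bond order of 0.50. How far along are they on their way from one end to the other? B8-C9 has made 56% of its change in bond order, and B8-C5 has made 47% of its change in bond order. Now take the pair as one. The two forming and breaking bonds have made 51% of their change in bond order on average. The blind forecast that the transition state would be central holds: the saddle point is central.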